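You asked: in `N#CC[N:4]=[N+:1]=[N-:5].COCC[C:7]#[CH:3]>>COCC[c:7]1[n:5][n:1][n:4](CC#N)[cH:3]1`, how high is the barrier, how long are the two new bonds at the transition state, and where along the path does that transition state sit?

On seeing the structures the forecaster thought that N4-C3 and N5-C7 would form in one concerted and nearly synchronous event. Let us read those structures carefully before following that thought any further. As drawn, from left to right, this step is a 1,3-dipolar cycloaddition of an azide to an alkyne. Partner A is `N#CC[N:4]=[N+:1]=[N-:5]`, which bears N1, N4 and N5, and partner B is `[CH:3]#[C:7]CCOC`, which bears C3 and C7. Partner A has three nitrogens in a row, N4, N1 and N5, with a cyanomethyl group on N4. Partner B has a triple bond between C3 and C7. C3 is the terminal carbon and carries one hydrogen, and C7 carries a methoxyethyl chain. Two bonds form, N4-C3 and N5-C7. The product is a five-membered ring of three nitrogens and two carbons, and it keeps both side groups.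

The forecaster reasoned that the cyano group would withdraw electron density and lower the orbitals of partner A. It thought that this should help a little with a plain alkyl-substituted alkyne. It judged that the methoxyethyl chain would neither activate the triple bond nor strongly hinder it. The forecaster argued that neither partner would be pushed into a polarized and asynchronous mode. It reasoned that the cyano group should shave a little off the barrier. It thought that counting from the complex of the two partners would add a small amount back. The forecaster inferred its figure for the barrier from these two adjustments.

For the geometry the forecaster expected both new bonds to be long and of similar length. It reasoned that N4-C3 should be slightly shorter because C3 would be the less hindered carbon and N4 the more nucleophilic end. It expected N5-C7 to be a little longer. The forecaster pictured the triple bond only partly reduced and the ring still open and puckered at that point. It concluded that the transition state would be central, roughly midway along the path.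

Now we can go through the calculation one item at a time, and two conventions come before anything else. Energies are given in electronic energy at ωB97M-V/def2-TZVP//B3LYP-D3(BJ)/def2-SVP in the gas phase and a barrier is counted from the complex of the two partners, unless something else is named. By bond order is meant the Wiberg bond order in the IAO basis, by charge the IAO charge, at B3LYP-D3(BJ)/def2-SVP.

Begin with the distances, the easiest things to visualise. The optimised structure has N4-C3 measuring 2.20 Å at the transition state. The forecast of 2.18 Å for N4-C3 came out 0.02 Å too short, which counts as a hit. The other forming bond is N5-C7 measuring 2.21 Å. The forecast of 2.25 Å for N5-C7 came out 0.04 Å too long, which counts as a hit. For scale, the finished ring has N4-C3 measuring 1.36 Å at the product end of the path and N5-C7 measuring 1.37 Å.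

Distances tell us where the atoms are, so let us ask next how much bonding exists between them. The saddle point carries a bond order of 0.27 for N4-C3 at the transition state and a bond order of 0.28 for N5-C7. The partners' own bonds stand at a bond order of 2.16 for N1-N5 and a bond order of 2.54 for C3-C7. How far have the new bonds come? N4-C3 has covered 22% of the way to its product bond order, and N5-C7 has covered 21% of the way to its product bond order. On average the two forming bonds stand at 21% of their change in bond order. Alongside these figures the calculation assigns a synchronicity of 0.98 at the transition state. The path runs in one stage, and along the path N4-C3 and N5-C7 change together. The blind forecast that the transition state would be central does not hold: the saddle point is early.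

Orbital energies come next, partner by partner. The calculation places the HOMO of partner A at -7.9 eV at B3LYP-D3(BJ)/def2-SVP and the LUMO of partner A at -1.6 eV at B3LYP-D3(BJ)/def2-SVP. Partner B has the HOMO of partner B at -6.8 eV at B3LYP-D3(BJ)/def2-SVP and the LUMO of partner B at 0.9 eV at B3LYP-D3(BJ)/def2-SVP. These levels can pair up in two ways. The gap from the HOMO of partner B to the LUMO of partner A at B3LYP-D3(BJ)/def2-SVP, 5.2 eV, is smaller than the gap from the HOMO of partner A to the LUMO of partner B at B3LYP-D3(BJ)/def2-SVP, 8.7 eV.

What does it cost to bend the two molecules into their saddle-point shapes? The electronic distortion energy of partner A at B3LYP-D3(BJ)/def2-SVP in the gas phase, 19.0 kcal/mol, is larger than that of partner B, 9.7 kcal/mol. Against that cost stands an electronic interaction energy of -14.8 kcal/mol between the two distorted partners at the transition state at B3LYP-D3(BJ)/def2-SVP in the gas phase.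

We are ready now for the energies of the path itself. Overall the step comes to a reaction energy of -72.7 kcal/mol at ωB97M-V/def2-TZVP//B3LYP-D3(BJ)/def2-SVP in the gas phase, in electronic energy, between the minima at the two ends of the path. One figure for the climb is a barrier of 13.8 kcal/mol at B3LYP-D3(BJ)/def2-SVP in the gas phase, in electronic energy, above the separated molecules. The figure you asked about is a barrier of 22.5 kcal/mol at ωB97M-V/def2-TZVP//B3LYP-D3(BJ)/def2-SVP in the gas phase, in electronic energy, above the complex of the two partners. The blind forecast of 22.0 kcal/mol for the barrier in electronic energy above the complex of the two partners at ωB97M-V/def2-TZVP//B3LYP-D3(BJ)/def2-SVP in the gas phase came out 0.5 kcal/mol too low, which counts as a hit.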